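`COC(=O)[N-:3]/[N+:2](C)=[N:6]/C.C[C:9]#[C:1]Br`

The bonds N6-C1 and N3-C9 have to be made in `COC(=O)[N-:3]/[N+:2](C)=[N:6]/C.C[C:9]#[C:1]Br>>COC(=O)[N:3]1[N:2](C)[N:6](C)[C:1](Br)=[C:9]1C`, and none has to break outright: what do the two molecules bring to these bonds, and what barrier does the calculation give?

The step drawn here, read from left to right, is a 1,3-dipolar cycloaddition of an azimine to an alkyne.

The azimine `COC(=O)[N-:3]/[N+:2](C)=[N:6]/C` is a chain of three nitrogens, N3, N2 and N6. N3 carries the formal negative charge and the methoxycarbonyl group. N2, in the middle, carries the formal positive charge and a methyl group. N6, at the other end, carries a methyl group and is drawn with a double bond to N2. The alkyne `C[C:9]#[C:1]Br` has a bromine on C1 and a methyl group on C9. The bromine-bearing carbon C1 is the one that joins N6, and the methyl-bearing carbon C9 joins N3. N6-N2 drops to a single bond, and the triple bond C1-C9 becomes a double bond. The product `COC(=O)[N:3]1[N:2](C)[N:6](C)[C:1](Br)=[C:9]1C` is a five-membered ring with no formal charges, in which the three nitrogens stand in a row.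

The barriers told here are electronic energies, all at B3LYP-D3(BJ)/def2-SVP; a solvent model enters by single points alone, on the geometries optimised in the gas phase; a barrier is counted from the separated molecules. In the gas phase this step's barrier is 6.9 kcal/mol; in a conductor-like polarizable continuum model of toluene it is 9.8 kcal/mol, and the shift is +2.9 kcal/mol. Among the steps counted for the class, 406 in all, the same change of medium shifts the barrier by +2.0 kcal/mol in the median, and by +0.8 kcal/mol to +3.3 kcal/mol in eight of ten; this step belongs to those counted and lies within that span. For a further step that belongs to this class, add 2.0 kcal/mol to its barrier in the gas phase to estimate the one in the conductor-like model of toluene, in most cases within 1.3 kcal/mol, the farthest that the span runs from its median; the margin is on the shift alone, not on how true the continuum model is; at 1.3 kcal/mol the margin is over half of the median's 2.0 kcal/mol: the rule says which way the barrier shifts rather than how far. Worked through for this step, 6.9 kcal/mol plus 2.0 kcal/mol equals 8.9 kcal/mol, and the calculation in the conductor-like model of toluene has 9.8 kcal/mol; the gap, 0.9 kcal/mol, lies inside the margin; with nothing added the gap would be 2.9 kcal/mol.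

How often such an estimate holds was counted on some computed cases of the class; for further cases it may hold less often.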